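Which bonds change in this ring, atom by atom, and how high is the barrier for the step?

Let us take the drawing first, with its labels: `CCOC(=O)[C:8]1=[C:5](C)[CH2:4][N:1]=[N:6][CH2:3]1>>CCOC(=O)[C:8]([C:5](C)=[CH2:4])=[CH2:3].[N:1]#[N:6]`.

As drawn, from left to right, this step is a retro-Diels-Alder loss of dinitrogen from a 3,6-dihydropyridazine to a diene.

Start with the groups. The ethyl ester group sits on C8 and a methyl group on C5, and these two carbons share the ring's carbon-carbon double bond. Neither of them carries a hydrogen. Next to them stand two methylene carbons, C3 bonded to C8 and C4 bonded to C5. The reactant `CCOC(=O)[C:8]1=[C:5](C)[CH2:4][N:1]=[N:6][CH2:3]1` is a six-membered ring, and its remaining two ring atoms are the nitrogens N1 and N6, joined by a double bond. C4 is bonded to N1, and C3 to N6.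

Two bonds break: C4-N1 and C3-N6. C4-C5 rises to a double bond. C8-C3 rises to a double bond. C5-C8 drops to a single bond. N6-N1 is a triple bond in the product `N#N`. The other product, `[CH2:4]=[C:5](C)[C:8](=[CH2:3])C(=O)OCC`, is an open-chain diene with C3 and C4 as its methylene ends.

No structure was relaxed in a solvent model: each such model acts on the gas-phase geometries as they are; the zero of every barrier is the reactant at its lowest located minimum; every barrier here is an electronic energy at B3LYP-D3(BJ)/def2-SVP.

For this step the calculation gives a barrier of 13.4 kcal/mol in a conductor-like polarizable continuum model of acetonitrile and of 14.4 kcal/mol in the SMD (solvation model based on density) continuum model of acetonitrile: a change of +1.0 kcal/mol.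

Across the 345 steps counted in this class, eight of ten shifts lie from +0.5 kcal/mol to +0.9 kcal/mol, around a median of +0.7 kcal/mol; this step belongs to those counted and lies above that span.

Where a further step of this class comes in, to get the barrier in the SMD model of acetonitrile, add 0.7 kcal/mol to the one in the conductor-like model of acetonitrile, plus or minus 0.2 kcal/mol, the span's greatest distance from the median; what the margin covers is the shift's spread among the counted steps, not a model's error.

On the present step 13.4 kcal/mol plus 0.7 kcal/mol comes out at 14.1 kcal/mol; in the SMD model of acetonitrile the calculation finds 14.4 kcal/mol; the gap, 0.3 kcal/mol, lies outside the margin; without the 0.7 kcal/mol of the rule the gap is 1.0 kcal/mol.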